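Bonds to make and break in `[CH:1]#[N+:4][S-:8].O=C(OCc1ccccc1)[CH:6]=[CH2:7]>>O=C(OCc1ccccc1)[C@@H:6]1[CH:1]=[N:4][S:8][CH2:7]1`: C1-C6 and S8-C7 are the two to make, and nothing gets cut outright. The step drawn here, read from left to right, is a 1,3-dipolar cycloaddition of a nitrile sulfide to an alkene.

The left partner, `[CH:1]#[N+:4][S-:8]`, is a chain of three heavy atoms: C1, N4, S8. C1 carries one hydrogen and is triple-bonded to N4. N4 has the formal plus charge. S8 has the formal minus charge and carries no other substituent. The two ends of that chain, C1 and S8, are the atoms that pick up new bonds; N4 in the middle picks up none and keeps its link to S8.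

The other partner, `[CH2:7]=[CH:6]C(=O)OCc1ccccc1`, is benzyl acrylate, with its alkene between C6 and C7. C7 is the methylene end, with two hydrogens and nothing else. C6 carries one hydrogen and the ester group, whose single-bonded oxygen leads through a methylene to a phenyl ring. The ester group has no bond among those that change.

The pairing as drawn: C1 joins C6, the carbon with the ester group, and S8 joins C7, the methylene end. C1-N4 is drawn triple on the left and double on the right. C6-C7 is drawn double on the left and drops to a single bond.

The product, `O=C(OCc1ccccc1)[C@@H:6]1[CH:1]=[N:4][S:8][CH2:7]1`, has one new five-membered ring, closed by C1-C6 and S8-C7, with sulfur and nitrogen as neighbours in it. The formal charges are gone, and C6 is now a stereocentre bearing the ester group.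

Gas phase, electronic energies, barriers from the complex of the two partners; the geometries come from B3LYP-D3(BJ)/def2-SVP. The two molecules first bind to a complex that lies 10.7 kcal/mol below them at B3LYP-D3(BJ)/def2-SVP; the saddle point lies above that complex and 1.3 kcal/mol below the separated molecules: hence the barriers here count from the complex. The depth of the complex is no sharp number here: in a double-zeta basis close partners borrow each other's basis functions, and that lowers both the complex and the transition state by a few kcal/mol against the separated molecules. +2.4 kcal/mol: by so much this step's barrier moves from B3LYP-D3(BJ)/def2-SVP, 9.4 kcal/mol, to ωB97M-V/def2-TZVP, 11.8 kcal/mol. The class's own record, 667 steps computed alike: a median move of +2.8 kcal/mol, eight of ten from +1.7 kcal/mol to +4.0 kcal/mol: this step lies inside that span. In eight of ten or more of these steps the class's median, added to the barrier at B3LYP-D3(BJ)/def2-SVP, gave the barrier at ωB97M-V/def2-TZVP to within 1.2 kcal/mol: on a next step of the class computed alike allow for that much. For this step the sum is 12.2 kcal/mol and the barrier at ωB97M-V/def2-TZVP 11.8 kcal/mol: 0.4 kcal/mol apart, within the allowance; with nothing added the two barriers lie 2.4 kcal/mol apart; this step is itself among the 667 steps counted.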